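Two bonds have to form in `Clc1cccc([N:8]=[N+:5]=[N-:2])c1.FC(F)(F)[C:4]#[C:3]C(F)(F)F>>FC(F)(F)[c:4]1[n:8](-c2cccc(Cl)c2)[n:5][n:2][c:3]1C(F)(F)F`: N8-C4 and N2-C3. No bond is drawn as breaking. N5-N2 and C4-C3 remain as links between the same atoms, now inside a ring of five atoms: C4, N8, N5, N2 and C3. N8 carries the chlorophenyl ring, and C4 and C3 each carry a trifluoromethyl group.

As drawn, from left to right, this step is a 1,3-dipolar cycloaddition of an azide to an alkyne.

The saddle point and the minima on both sides were optimised at B3LYP-D3(BJ)/def2-SVP. Every other level named below is a single point on those geometries. What remains open is the size of the barrier and of the reaction energy at each of these levels.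

How high is the barrier at the level of the geometry itself? What follows is electronic energy at B3LYP-D3(BJ)/def2-SVP in the gas phase, with each barrier counted from the separated molecules, wherever nothing else is named. The two molecules face a barrier of 8.6 kcal/mol in electronic energy above the separated molecules at B3LYP-D3(BJ)/def2-SVP in the gas phase. The whole step carries a reaction energy that comes to -75.3 kcal/mol in electronic energy between the separate, relaxed molecules of the two sides at B3LYP-D3(BJ)/def2-SVP in the gas phase.

What happens when only the basis set is exchanged, as in B3LYP-D3(BJ)/def2-TZVP? The two molecules now face a barrier of 13.5 kcal/mol in electronic energy above the separated molecules at B3LYP-D3(BJ)/def2-TZVP//B3LYP-D3(BJ)/def2-SVP in the gas phase. The whole step carries a reaction energy that comes to -65.7 kcal/mol in electronic energy between the separate, relaxed molecules of the two sides at B3LYP-D3(BJ)/def2-TZVP//B3LYP-D3(BJ)/def2-SVP in the gas phase. Set against B3LYP-D3(BJ)/def2-SVP, B3LYP-D3(BJ)/def2-TZVP//B3LYP-D3(BJ)/def2-SVP raises the barrier, counted from the separated molecules, by 4.9 kcal/mol; both barriers are in electronic energy in the gas phase.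

Which numbers belong to B3LYP/6-31G(d)? Here the saddle point stands at a barrier of 14.6 kcal/mol in electronic energy above the separated molecules at B3LYP/6-31G(d)//B3LYP-D3(BJ)/def2-SVP in the gas phase. For the whole step there is a reaction energy that comes to -69.2 kcal/mol in electronic energy between the separate, relaxed molecules of the two sides at B3LYP/6-31G(d)//B3LYP-D3(BJ)/def2-SVP in the gas phase. Set against B3LYP-D3(BJ)/def2-SVP, B3LYP/6-31G(d)//B3LYP-D3(BJ)/def2-SVP raises the barrier, counted from the separated molecules, by 6.0 kcal/mol; both barriers are in electronic energy in the gas phase.

Two further levels share one functional and differ in basis set. What does the one with ωB97X-D/def2-SVP give? The calculation has a barrier of 12.6 kcal/mol in electronic energy above the separated molecules at ωB97X-D/def2-SVP//B3LYP-D3(BJ)/def2-SVP in the gas phase, and beside it stands a reaction energy that comes to -82.1 kcal/mol in electronic energy between the separate, relaxed molecules of the two sides at ωB97X-D/def2-SVP//B3LYP-D3(BJ)/def2-SVP in the gas phase. Set against B3LYP-D3(BJ)/def2-SVP, ωB97X-D/def2-SVP//B3LYP-D3(BJ)/def2-SVP raises the barrier, counted from the separated molecules, by 4.0 kcal/mol; both barriers are in electronic energy in the gas phase.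

And its partner, ωB97X-D/6-311+G(d,p)? This one yields a barrier of 14.3 kcal/mol in electronic energy above the separated molecules at ωB97X-D/6-311+G(d,p)//B3LYP-D3(BJ)/def2-SVP in the gas phase, with a reaction energy that comes to -76.2 kcal/mol in electronic energy between the separate, relaxed molecules of the two sides at ωB97X-D/6-311+G(d,p)//B3LYP-D3(BJ)/def2-SVP in the gas phase. Set against B3LYP-D3(BJ)/def2-SVP, ωB97X-D/6-311+G(d,p)//B3LYP-D3(BJ)/def2-SVP raises the barrier, counted from the separated molecules, by 5.7 kcal/mol; both barriers are in electronic energy in the gas phase.

One level is left, M06-2X/def2-TZVP, which uses the basis set of B3LYP-D3(BJ)/def2-TZVP with a functional of its own. What does it give for this saddle point? The two molecules meet a barrier of 16.9 kcal/mol in electronic energy above the separated molecules at M06-2X/def2-TZVP//B3LYP-D3(BJ)/def2-SVP in the gas phase. The whole step comes with a reaction energy that comes to -72.1 kcal/mol in electronic energy between the separate, relaxed molecules of the two sides at M06-2X/def2-TZVP//B3LYP-D3(BJ)/def2-SVP in the gas phase. Set against B3LYP-D3(BJ)/def2-SVP, M06-2X/def2-TZVP//B3LYP-D3(BJ)/def2-SVP raises the barrier, counted from the separated molecules, by 8.3 kcal/mol; both barriers are in electronic energy in the gas phase.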